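`C[c:7]1o[nH:5][c:4](=O)[n:8]1`

Two bonds carry the skeletal change in this step: N5-C7 forms and N5-C4 breaks. The starting compound `C[c:7]1o[nH:5][c:4](=O)[n:8]1` is a five-membered ring in which C7 bears the methyl group and is joined to the ring oxygen and to N8; N8 is joined to C4, the carbonyl carbon; and C4 is joined to N5, which carries a hydrogen and is bonded to the ring oxygen. In the product `C[C@@:7]1([N:8]=[C:4]=O)O[NH:5]1`, N5 has left C4 and is attached to C7. C7, the oxygen and N5 then make up a three-membered ring, and the fragment made of N8, C4 and the carbonyl oxygen hangs from C7 as an isocyanate group. At the saddle point the reacting atoms form a ring of four atoms, namely N5, C7, N8 and C4.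

The drawn structures say which bonds change; they give no energy. How high is the barrier for moving N5 from C4 to C7? What does the product cost relative to the starting ring? And how does the barrier depend on the level chosen to evaluate it, when the saddle point and the minima on both sides of it are kept as optimised at B3LYP-D3(BJ)/def2-SVP?

A convention is needed at this point: what follows is electronic energy at B3LYP-D3(BJ)/def2-SVP in the gas phase wherever nothing else is named, with each barrier counted from the minimum at the reactant end of the path. The path through this saddle point has a barrier of 73.8 kcal/mol in electronic energy above the minimum at the reactant end of the path at B3LYP-D3(BJ)/def2-SVP in the gas phase. The product end is reached with a 28.4 kcal/mol reaction energy in electronic energy between the minima at the two ends of the path at B3LYP-D3(BJ)/def2-SVP in the gas phase.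

The nearest relative by name is the same treatment with the dispersion term removed, for which the computed result is a barrier of 73.8 kcal/mol in electronic energy above the minimum at the reactant end of the path at B3LYP/def2-SVP//B3LYP-D3(BJ)/def2-SVP in the gas phase. As a separate entry, at B3LYP-D3(BJ)/def2-SVP, in electronic energy, the D3(BJ) dispersion term moves the barrier, counted from the minimum at the reactant end of the path, by 0.0 kcal/mol, which counts as about the same. The reaction energy there is a 28.3 kcal/mol reaction energy in electronic energy between the minima at the two ends of the path at B3LYP/def2-SVP//B3LYP-D3(BJ)/def2-SVP in the gas phase.

Next in the series, the single points yield a barrier of 72.8 kcal/mol in electronic energy above the minimum at the reactant end of the path at M06-2X/def2-TZVP//B3LYP-D3(BJ)/def2-SVP in the gas phase, accompanied by a 26.0 kcal/mol reaction energy in electronic energy between the minima at the two ends of the path at M06-2X/def2-TZVP//B3LYP-D3(BJ)/def2-SVP in the gas phase. Against the geometry's own level, in electronic energy in the gas phase, the change from B3LYP-D3(BJ)/def2-SVP to M06-2X/def2-TZVP//B3LYP-D3(BJ)/def2-SVP moves the barrier, counted from the minimum at the reactant end of the path, by 1.0 kcal/mol, which counts as about the same.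

The remaining level returns a barrier of 72.2 kcal/mol in electronic energy above the minimum at the reactant end of the path at ωB97M-V/def2-TZVP//B3LYP-D3(BJ)/def2-SVP in the gas phase, alongside a 27.8 kcal/mol reaction energy in electronic energy between the minima at the two ends of the path at ωB97M-V/def2-TZVP//B3LYP-D3(BJ)/def2-SVP in the gas phase. For this case, in electronic energy in the gas phase, the change from B3LYP-D3(BJ)/def2-SVP to ωB97M-V/def2-TZVP//B3LYP-D3(BJ)/def2-SVP lowers the barrier, counted from the minimum at the reactant end of the path, by 1.6 kcal/mol.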